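How high is the barrier of the step `CC(=O)[CH:5]=[N+:2]=[N-:1].CC(C)(C)[C:9]#[C:7]C>>CC(=O)[C@@H:5]1[N:2]=[N:1][C:9](C(C)(C)C)=[C:7]1C`, and what does its transition state look like?

The forecaster could see the structures, the bonds that change, the level and the medium, and it could see no number of the calculation. As drawn, from left to right, this step is a 1,3-dipolar cycloaddition of a diazo compound to an alkyne. Partner A is `CC(=O)[CH:5]=[N+:2]=[N-:1]`, which bears N1, N2 and C5, and partner B is `C[C:7]#[C:9]C(C)(C)C`, which bears C7 and C9. Two new bonds must form, C5-C7 and N1-C9. C5-N2 drops to a single bond, and the triple bond C7-C9 drops to a double bond. The product holds a ring of five atoms: C5, N2, N1, C9 and C7. C5 carries the acetyl group and one hydrogen, C7 a methyl group and C9 a tert-butyl group.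

The forecaster reasoned that the acetyl group on C5 would weaken the nucleophilic character of the dipole. It thought that the tert-butyl group on C9 would add a cost and that an alkyne with two alkyl groups would be a reluctant partner. These costs should raise the barrier. The forecaster expected C5 to be the nucleophilic end of the dipole and N1 its less reactive end. It thought that C5-C7 would be the shorter contact at the transition state, given the single methyl group on C7. It also thought that the tert-butyl group on C9 would keep the N1-C9 contact long. The forecaster pictured a geometry already bent toward the ring and concluded that the transition state would be central.

Now to the calculation, beginning with the energy. Unless the sentence names something else, read every energy as electronic energy at ωB97M-V/def2-TZVP on geometries from B3LYP-D3(BJ)/def2-SVP in the gas phase and every barrier as measured from the complex of the two partners. The path has a single stage, and its saddle point has a single imaginary frequency of 440i cm-1. The climb to that point comes out as a barrier that comes to 25.4 kcal/mol above the complex of the two partners, in electronic energy at ωB97M-V/def2-TZVP//B3LYP-D3(BJ)/def2-SVP in the gas phase. The blind forecast of 23.0 kcal/mol for the barrier in electronic energy above the complex of the two partners at ωB97M-V/def2-TZVP//B3LYP-D3(BJ)/def2-SVP in the gas phase was 2.4 kcal/mol too low. Beyond the saddle point lies a reaction energy of -42.0 kcal/mol between the minima at the two ends of the path, in electronic energy at ωB97M-V/def2-TZVP//B3LYP-D3(BJ)/def2-SVP in the gas phase.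

Next comes the geometry of the saddle point. The reacting atoms form a ring of five atoms, and the structure is s-trans: the oxygen of the carbonyl group on C5 lies on the side of its bond to C5 away from the double bond C5-N2. The optimised structure has C5-C7 at 2.29 Å at the transition state. The forecast of 2.20 Å for C5-C7 was 0.09 Å too short, which counts as a hit. The second new bond stands at N1-C9 at 2.23 Å. The forecast of 2.45 Å for N1-C9 was 0.22 Å too long. The guess that C5-C7 would be the shorter contact does not hold: N1-C9 is slightly shorter. The finished ring closes with C5-C7 at 1.51 Å at the product end of the path and N1-C9 at 1.43 Å.

Among the frontier orbitals, the gap from the HOMO of partner A to the LUMO of partner B at B3LYP-D3(BJ)/def2-SVP, 8.3 eV, is larger than the gap from the HOMO of partner B to the LUMO of partner A at B3LYP-D3(BJ)/def2-SVP, 4.6 eV.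

What remains is how far the ring has come, and that takes bond orders and charges: the bond orders are of Wiberg's kind, in the IAO basis and the charges are IAO charges, at B3LYP-D3(BJ)/def2-SVP. The partners carry a net charge of 0.01 e on partner A at the transition state and a net charge of -0.01 e on partner B at the transition state. Within the partners, the calculation shows C5-N2 with a bond order of 1.26 at the transition state, N2-N1 with a bond order of 2.27 and C7-C9 with a bond order of 2.46. For the new bonds, the bond order of C5-C7 at the transition state, 0.28, and that of N1-C9, 0.29, are about the same. C5-C7 has made 28% of its change in bond order at the transition state, and N1-C9 has made 27% of its change in bond order. The blind forecast that the transition state would be central does not hold: this is an early transition state.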